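`CC(C)(C)[N+:7](=[CH2:6])[O-:1].CO[CH:2]=[CH2:4]`

Five atoms make up the ring in which the bonds change: O1, N7 and C6 from the first reactant, and C2 and C4 from the second. The reaction as drawn is `CC(C)(C)[N+:7](=[CH2:6])[O-:1].CO[CH:2]=[CH2:4]>>CO[C@H:2]1[CH2:6][N:7](C(C)(C)C)[O:1][CH2:4]1`. As drawn, from left to right, this step is a 1,3-dipolar cycloaddition of a nitrone to an alkene. In the first reactant, `[CH2:6]=[N+:7]([O-:1])C(C)(C)C`, the atoms C6, N7 and O1 form a chain of three. C6 is a methylene end doubly bonded to N7, N7 bears the tert-butyl group and a formal positive charge, and O1 is singly bonded to N7 and bears a formal negative charge. In the second reactant, `[CH2:4]=[CH:2]OC`, C2 and C4 share the carbon-carbon double bond. C2 carries the methoxy group and one hydrogen, and C4 is a methylene end.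

The two ends of the chain, C6 and O1, are the atoms that bond to the alkene carbons: C6 to C2 and O1 to C4. Two bonds form, C6-C2 and O1-C4. C6-N7 drops to a single bond, and C2-C4 drops to a single bond. In the product, `CO[C@@H:2]1[CH2:4][O:1][N:7](C(C)(C)C)[CH2:6]1`, the ring runs from O1 through N7, C6, C2 and C4 back to O1. N7 still bears the tert-butyl group and C2 the methoxy group, while C6 and C4 are ring methylene groups. The drawing of the product carries no formal charges.

Energies are given in electronic energy at B3LYP-D3(BJ)/def2-SVP in the gas phase and a barrier is counted from the complex of the two partners, unless something else is named. The path computed for this step runs through the exo saddle point, though the endo one is lower in energy. By bond order is meant the Wiberg bond order in the IAO basis. Along the path the bonds change in one stage. Along the path, the pairs of atoms to read are C6 with C2 and O1 with C4. Once 51% of the stretch of the path in which the bonds change lies behind, the electronic energy at B3LYP-D3(BJ)/def2-SVP in the gas phase has come to 23.5 kcal/mol above the complex of the two partners; C6-C2 measures 2.08 Å (bond order 0.44), O1-C4 measures 2.08 Å (0.39). Where does the transition state lie? The transition state lies at 52% of the stretch of the path in which the bonds change. How far have the bond changes come at the transition state? Judged by how far the bond changes have come at the transition state, 45% on average (under 40% early, over 60% late), the transition state is central; the per cent of the stretch says where it lies on the way, which is another measure. How high is the transition state? The calculation gives a barrier of 23.6 kcal/mol at B3LYP-D3(BJ)/def2-SVP in the gas phase, in electronic energy, above the complex of the two partners. Beside it stands a barrier of 26.1 kcal/mol at ωB97M-V/def2-TZVP//B3LYP-D3(BJ)/def2-SVP in the gas phase, in electronic energy, above the complex of the two partners.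

Beyond the transition state, the bonds to read are again C6-C2 and O1-C4. Once 75% of the stretch of the path in which the bonds change lies behind, the electronic energy at B3LYP-D3(BJ)/def2-SVP in the gas phase has come to 13.3 kcal/mol above the complex of the two partners; C6-C2 measures 1.77 Å (bond order 0.79), O1-C4 measures 1.85 Å (0.70). From the point at 75% of that stretch the energy has 28.8 kcal/mol yet to fall to the minimum at the product end of the path. The step has a reaction energy of -15.5 kcal/mol at B3LYP-D3(BJ)/def2-SVP in the gas phase, in electronic energy, between the minima at the two ends of the path.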